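What barrier and what transition state belong to the step `c1coc(C[C:8](Cc2ccco2)=[O+:3][O-:7])c1>>c1coc(C[C:8]2(Cc3ccco3)[O:7][O:3]2)c1`?

The forecaster reasoned that the negatively charged terminal oxygen O7 would swing over to bond to C8. The step drawn here, read from left to right, is a closure of a carbonyl oxide to a dioxirane.

The drawing shows C8 joined to two methylene groups, each of which carries a furan ring. C8 is double-bonded to O3, which bears the formal positive charge, and O3 is bonded to O7, which bears the formal negative charge. The product holds a three-membered ring of one carbon and two oxygens. C8-O7 forms, and C8-O3 drops to a single bond.

The forecaster reasoned that the saturated methylene carbons would keep the furan rings out of conjugation with the carbonyl oxide. It expected each substituent to act as an ordinary, mildly donating alkyl group. Such groups should slightly stabilise the reactant, and they should also stabilise the partial radical or cationic character expected to develop at C8. The forecaster concluded that the barrier would lie a little below that of the parent carbonyl oxide.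

For the transition state, the forecaster expected a C8-O7 bond that would still be long, since the closure should be strongly exothermic. It argued that the swing of O7 and the stretching of the oxygen-oxygen bond would make up much of the structural change. The forecaster reasoned that the bond to O3 and the oxygen-oxygen bond would both have to rehybridize substantially before the ring could form. It pictured a geometry between the open reactant and the closed ring, and it concluded that the transition state would be central.

Now to the calculation. What follows is electronic energy with zero-point energy at ωB97M-V/def2-TZVP on geometries from B3LYP-D3(BJ)/def2-SVP in the gas phase wherever nothing else is named, with each barrier counted from the reactant at its lowest located minimum. The climb to the transition state comes out as a barrier of 19.7 kcal/mol in electronic energy with zero-point energy above the reactant at its lowest located minimum at ωB97M-V/def2-TZVP//B3LYP-D3(BJ)/def2-SVP in the gas phase. The blind forecast of 17.0 kcal/mol for the barrier in electronic energy with zero-point energy above the reactant at its lowest located minimum at ωB97M-V/def2-TZVP//B3LYP-D3(BJ)/def2-SVP in the gas phase came out 2.7 kcal/mol too low. The step as a whole comes with a reaction energy of -22.0 kcal/mol in electronic energy with zero-point energy between the separate, relaxed molecules of the two sides at ωB97M-V/def2-TZVP//B3LYP-D3(BJ)/def2-SVP in the gas phase. The path runs in one stage.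

The next question concerns the geometry and bonding of the saddle point. The charges are IAO charges and the bond orders are of Wiberg's kind, in the IAO basis, at B3LYP-D3(BJ)/def2-SVP. The closed ring has a C8-O7 distance of 1.39 Å at the product end of the path, and the optimised saddle point has a C8-O7 distance of 2.03 Å at the transition state. The forecast of 1.95 Å for C8-O7 came out 0.08 Å too short, which counts as a hit.

How far have the two carbon-oxygen bonds come on the way to the product? The calculation assigns a C8-O7 bond order of 0.34, beside a C8-O3 bond order of 1.34. C8-O7 stands at 9% of its change in bond order. The blind forecast that the transition state would be central does not hold: this is an early transition state.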